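The one bond to be made in `C[C:8](C)=[C:2](N)/[CH:9]=[C:3](\C)N>>C[C:8]1(C)[C:2](N)=[CH:9][C:3]1(C)N` is C3-C8, and C2-C8, C2-C9 and C3-C9 are the bonds that change their order. In this step a carbon-carbon bond forms, a carbon-carbon single bond becomes a double bond and two carbon-carbon double bonds become single bonds; the steps of its class, steps that start from one molecule, taken from a public data set and computed anew, all share this pattern of bonds between the same elements. For the class it counts which bonds change and which of them share an atom, nothing else in the molecule; no member has more than 10 non-hydrogen atoms.

The reactant is an open-chain diene whose four chain carbons run C8, C2, C9, C3, with the double bonds C2-C8 and C3-C9 on either side of the single bond C2-C9. C8, one end of the diene, carries two methyl groups. C3, the other end, carries one methyl group and one amino group. C2 carries an amino group, and C9 carries a hydrogen. The step joins the two ends of the diene: the new bond C3-C8 forms. C2-C8 drops to a single bond, C3-C9 drops to a single bond, and C2-C9 rises to a double bond. The product is a cyclobutene, a ring of four carbons with C3-C8 as its new bond and C2-C9 as its double bond. C3 and C8 are now saturated ring carbons, and C2, with its amino group, and C9, with its hydrogen, are the alkene carbons.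

Counted from the minimum at the reactant end of the path: electronic energies, gas phase, geometries from B3LYP-D3(BJ)/def2-SVP throughout. From B3LYP/def2-SVP to B3LYP-D3(BJ)/def2-SVP this step's barrier goes from 36.5 kcal/mol to 35.0 kcal/mol: by -1.5 kcal/mol. Its class, 388 steps computed alike, has a median of -0.5 kcal/mol for that change, with eight of ten from -1.2 kcal/mol to +0.1 kcal/mol: this step lies under the lower end of that span. A small median move, -0.5 kcal/mol: the allowance is what to mind; take the barrier at B3LYP/def2-SVP of a next step computed alike and add the median of its class; the barrier at B3LYP-D3(BJ)/def2-SVP should lie within 0.7 kcal/mol of that: eight of ten or more of the counted steps lay inside. Taken as it is, this step's barrier at B3LYP/def2-SVP misses the one at B3LYP-D3(BJ)/def2-SVP by 1.5 kcal/mol; with the median added the sum reads 36.0 kcal/mol and misses by 1.0 kcal/mol: outside the allowance. This step is itself among the 388 steps counted.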